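`c1ccc([N-:1][N+:9]#[CH:8])cc1.FC(F)(F)C[C:4]#[CH:2]>>FC(F)(F)C[c:4]1[cH:8][n:9][n:1](-c2ccccc2)[cH:2]1`

`c1ccc([N-:1][N+:9]#[CH:8])cc1.c1cc(C[C:4]#[CH:2])co1>>c1ccc(-[n:1]2[n:9][cH:8][c:4](Cc3ccoc3)[cH:2]2)cc1`

The two reactions shown share their class: either one, taken from left to right as drawn, is a 1,3-dipolar cycloaddition of a nitrile imine to an alkyne.

The single change between the two drawings is the group on the methylene carbon of the alkyne: the trifluoromethyl member carries a trifluoromethyl group there, the 3-furyl member a 3-furyl group. The left-hand side of each reaction holds two molecules. One is the same in both members: a nitrile imine with a phenyl ring on N1, N1 bonded to N9, and N9 triple-bonded to C8, which bears one hydrogen; the formal negative charge lies on N1, the formal positive charge on N9. The other is a terminal alkyne with the triple bond C4-C2; C2 bears one hydrogen and C4 bears the methylene carbon. The right-hand side of each reaction holds one molecule, a pyrazole: a five-membered ring of C4, C8, N9, N1 and C2, with the phenyl ring on N1 and the methylene carbon on C4. Two bonds are new on the right-hand side, C8-C4 and N1-C2, the same pair in both members. No connection between atoms is gone; the triple bonds between C8 and N9 and between C4 and C2 are absent from the right-hand side, where both atom pairs are ring bonds, and the formal charges are absent as well. The changed group is attached to neither C4 nor C2: on both sides of each reaction the methylene carbon stands between it and C4, and the other atoms whose bonds change lie further off.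

Reaction energies are ranked with their signs, the more negative being the lower, and not ranked at 1.0 kcal/mol or less apart; neither kind of energy has structures of its own: structures and harmonic frequencies are those of B3LYP-D3(BJ)/def2-SVP; a reaction energy is, for both members, the difference between the separate, relaxed molecules of the two sides, left-hand side subtracted from right-hand side; only the kind of energy changes; level and medium stay B3LYP-D3(BJ)/def2-SVP and the gas phase; free energy is meant at 298.15 K, with each molecule as an ideal gas at 1 atm; where two molecules become one, the free motion of two is traded for vibration in one, and the entropy so lost puts the reaction energy in free energy above the electronic one.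

In electronic energy the trifluoromethyl member shows a reaction energy of -109.7 kcal/mol, the 3-furyl member one of -107.8 kcal/mol; the trifluoromethyl member's reaction energy is the lower of the two, by 1.9 kcal/mol.

The trifluoromethyl member has a reaction energy of -90.6 kcal/mol in free energy, the 3-furyl member one of -89.8 kcal/mol: a difference of 0.8 kcal/mol, too close to call.

The 3-furyl member's reaction energy less the trifluoromethyl member's equals the energy of an exchange on paper, in which the 3-furyl member's reaction runs forwards and the trifluoromethyl member's backwards.

Between electronic energy and free energy the shifts in reaction energy are +19.1 kcal/mol for the trifluoromethyl member, +18.0 kcal/mol for the 3-furyl member; with its sign, the difference is +1.9 kcal/mol before and +0.8 kcal/mol after the change, 1.1 kcal/mol apart.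

Within the class (190 counted pairs from 199 reactions), a reaction energy shifts by 19.4 kcal/mol in the median, a difference by 0.5 kcal/mol (sizes only); eight in ten differences change by 1.0 kcal/mol at most; ranking is possible in electronic energy for 136 pairs: in free energy the ranking comes out the same in 130, opposite in 1, too close to call in 5; this pair is one of the pairs counted for the class.

On a further pair from this class, take the difference as it stands in electronic energy and use that value in free energy: eight pairs out of ten stay within 1.0 kcal/mol; the lower member stays the lower in 130 of 136 pairs that can be ranked; single reaction energies are shifted at least twice as much, 19.4 kcal/mol against 0.5 kcal/mol in the median; what is measured is the change of the kind of energy, not the error of the harmonic treatment.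

The rule, applied to this pair, misses by 1.1 kcal/mol, outside the 1.0 kcal/mol allowed; the trifluoromethyl member lies lower in electronic energy, while in free energy no lower member can be named.

How often such an estimate holds was counted on some computed cases of the class; for further cases it may hold less often.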